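In `C[C:8]#[N+:6][N-:3]/[CH:5]=[N:2]/Cc1ccccc1>>C[c:8]1[n:6][n:3][cH:5][n:2]1Cc1ccccc1`, none of the drawn bonds has to be broken, and one has to be made, C8-N2. As drawn, from left to right, this step is a ring closure of an N-imidoyl nitrile imine to a 4H-1,2,4-triazole.

The open chain runs from C8, which carries the methyl group, through N6 and N3 and on to C5, which carries a single hydrogen, and ends at N2, which carries the benzyl group. N6 is drawn with a formal positive charge and N3 with a formal negative charge. The product is drawn with a five-membered ring. The new bond has to join the two ends of the chain, C8 and N2. The drawing also redistributes the multiple bonds: in the reactant, C8-N6 is a triple bond, C5-N2 a double bond and N3-C5 a single bond, and all three stand in the ring of the product.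

Here, by bond order is meant the Wiberg bond order in the IAO basis, by charge the IAO charge, at B3LYP-D3(BJ)/def2-SVP. How far has C8-N2 closed at the saddle point, and what do the three bonds of the chain look like there?

The optimised saddle point has a C8-N2 distance of 2.47 Å at the transition state, with a bond order of 0.18 for C8-N2. The closed ring has a C8-N2 distance of 1.38 Å at the product end of the path. In terms of progress, C8-N2 has made 10% of its change in bond order at the transition state. Along the chain, the same structure shows a bond order of 2.29 for C8-N6, a bond order of 1.22 for N3-C5 and a bond order of 1.71 for C5-N2. On the position of this point, the transition state is early, and along the path the bonds change in one stage.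

What happens to the charges on the two atoms that are joining? The calculation places 0.09 e on C8 at the reactant end of the path, beside -0.37 e on N2. At the saddle point it places 0.16 e on C8 at the transition state, beside -0.36 e on N2.

How high is the climb to this point, and where does the step end? For the energies, what follows is free energy (harmonic, 1 atm) at ωB97M-V/def2-TZVP on geometries from B3LYP-D3(BJ)/def2-SVP in the gas phase, with each barrier counted from the minimum at the reactant end of the path, wherever nothing else is named. The climb comes out as a 5.2 kcal/mol barrier above the minimum at the reactant end of the path, in free energy (harmonic, 1 atm) at ωB97M-V/def2-TZVP//B3LYP-D3(BJ)/def2-SVP in the gas phase. For the whole step, the calculation assigns a -56.5 kcal/mol reaction energy between the minima at the two ends of the path, in free energy (harmonic, 1 atm) at ωB97M-V/def2-TZVP//B3LYP-D3(BJ)/def2-SVP in the gas phase.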